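`C/[C:2](N)=[C:4](/C)[CH2:8][CH:5]=O`

Start with the bonds you have to make and break, C8-C2, C4-C5 and C8-C5, and read them off `C/[C:2](N)=[C:4](/C)[CH2:8][CH:5]=O>>C[C@@:2]1(N)[C@@:4](C)([CH:5]=O)[CH2:8]1`. The class of this step gathers steps that start from one molecule, drawn from a public data set and recomputed at one level, in each of which, as here, two carbon-carbon bonds form, a carbon-carbon bond breaks and a carbon-carbon double bond becomes a single bond. Membership goes by the changing bonds and by which of them share an atom, not by what else the molecule bears; the largest member has 10 non-hydrogen atoms. What are you looking at on the left? One open chain. At one end stands the aldehyde group, whose carbon C5 carries the oxygen and a hydrogen. C5 is joined to the methylene carbon C8, and C8 is joined to C4. C4 bears a methyl group and is double-bonded to C2, and C2 bears a methyl group and an amino group. Where does the change fall? C8-C5 breaks. C4-C5 forms, and C8-C2 is a new bond across the chain. C2-C4 drops to a single bond. What do you get on the right? A ring of three carbons, C2, C4 and C8, in which C2 bears its methyl and amino groups, C4 its methyl and the aldehyde group, and C8 two hydrogens. And the saddle point between the two structures? There the reacting atoms C2, C4, C5 and C8 form a ring of four atoms. The two barriers are taken from the minimum at the reactant end of the path; one level serves throughout, B3LYP-D3(BJ)/def2-SVP in the gas phase, for geometries and harmonic frequencies too; in this class one molecule passes through the saddle point. Vibrations keep half a quantum each even at absolute zero: the zero-point energy; its change on the way to the saddle point goes into the barrier. This step has an electronic barrier of 65.7 kcal/mol; with zero-point energy it stands at 63.7 kcal/mol: a correction of -2.0 kcal/mol. Among 257 steps of this class the correction runs from -3.1 kcal/mol to -1.3 kcal/mol in four cases of five, with -2.0 kcal/mol as its median; the step told here lies inside that range. To estimate a further step of this class, take 2.0 kcal/mol off its electronic barrier and expect to be within 1.1 kcal/mol, as for at least four in five counted steps. For this step the median correction gives 63.7 kcal/mol, the computed barrier 63.7 kcal/mol: a gap of 0.0 kcal/mol, inside the margin.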